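`CO[C:7]1=[CH:4][CH:2]=[CH:5]C1.C[C:1]#[C:6]C#N>>CO[C@@:7]12C[C@@H:5]([CH:2]=[CH:4]1)[C:1](C)=[C:6]2C#N`

`CC[C:7]1=[CH:4][CH:2]=[CH:5]C1.C[C:1]#[C:6]C#N>>CC[C@@:7]12C[C@@H:5]([CH:2]=[CH:4]1)[C:1](C)=[C:6]2C#N`

Read from left to right, both reactions drawn here are of one class: each is a Diels-Alder reaction with an alkyne as the dienophile.

The alkyne is the same in the methoxy member and the ethyl member: a methyl group sits on C1, a cyano group sits on C6, and C6-C1 is the triple bond. The diene in both is a cyclopentadiene, a five-membered ring of C7, C4, C2, C5 and one methylene carbon that links C5 back to C7, with its double bonds at C7-C4 and C2-C5. In both reactions two bonds form, C7-C6 and C5-C1, and no bond breaks. C7-C4 drops to a single bond, C2-C5 drops to a single bond, and C4-C2 rises to a double bond; C6-C1 drops to a double bond. The one group changed is the substituent on C7: a methoxy group, bound through oxygen, in the methoxy member and an ethyl group, bound through carbon, in the ethyl member. C7 is an end of the diene and gains a new bond, so the group stands directly on a reacting atom. The products are bicyclic: a new six-membered ring runs through C7, C4, C2, C5, C1 and C6, and the methylene carbon bridges C7 and C5. C7 and C5 are the bridgeheads, C7 carrying the changed group and C5 a hydrogen; C1 keeps its methyl group and C6 its cyano group.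

The energies at both levels rest on the geometries optimised at B3LYP-D3(BJ)/def2-SVP; either member's barrier starts from the separated molecules; the barriers are given in electronic energy, in the gas phase; at 1.0 kcal/mol or less a gap counts as too close to call. At B3LYP-D3(BJ)/def2-SVP the barrier is 9.7 kcal/mol for the methoxy member and 11.8 kcal/mol for the ethyl member; the gap is 2.1 kcal/mol, and the lower barrier is the methoxy member's. The methoxy member comes to a barrier of 12.9 kcal/mol at B3LYP-D3(BJ)/def2-TZVP, the ethyl member to one of 14.5 kcal/mol; the methoxy member's is the lower by 1.6 kcal/mol. The methoxy member's barrier moves by +3.2 kcal/mol from B3LYP-D3(BJ)/def2-SVP to B3LYP-D3(BJ)/def2-TZVP, the ethyl member's by +2.7 kcal/mol; the gap between the two, counted as the ethyl member's barrier less the methoxy member's, changes from +2.1 kcal/mol to +1.6 kcal/mol, by 0.5 kcal/mol. Over 215 counted pairs, made of 239 reactions of this class, by size, the median move is 2.5 kcal/mol for a barrier and 0.2 kcal/mol for a gap, and eight gaps of ten move by 0.5 kcal/mol or less; 138 of the pairs have a gap that is called at B3LYP-D3(BJ)/def2-SVP: at B3LYP-D3(BJ)/def2-TZVP the order is kept in 124 of these, turned round in none and too close to call in 14; this pair is one of those counted. As for a further pair of this class, the gap at B3LYP-D3(BJ)/def2-SVP carries over to B3LYP-D3(BJ)/def2-TZVP as it is, within 0.5 kcal/mol in eight cases of ten; a single barrier is another matter: its median move, 2.5 kcal/mol, is at least twice the gap's, 0.2 kcal/mol; these numbers are on the change of level alone, not on how true either level is. Worked on this pair: a move of 0.5 kcal/mol, within the allowance of 0.5 kcal/mol; the pair's order holds: the methoxy member has the lower barrier at B3LYP-D3(BJ)/def2-SVP and at B3LYP-D3(BJ)/def2-TZVP.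

How often such an estimate holds was counted on some computed cases of the class; for further cases it may hold less often.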